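Start with the frontier orbitals of the two molecules: partner A is `[F:8][C:5][Cl:6]`, which bears C5, Cl6 and F8, and partner B is `[SiH3:1]c1ccc(Br)cc1`, which bears Si1 and H1. Partner A has the HOMO of partner A at -7.6 eV at B3LYP-D3(BJ)/def2-SVP and the LUMO of partner A at -3.0 eV at B3LYP-D3(BJ)/def2-SVP. Partner B has the HOMO of partner B at -6.8 eV at B3LYP-D3(BJ)/def2-SVP and the LUMO of partner B at -1.1 eV at B3LYP-D3(BJ)/def2-SVP. Which pairing of filled and empty orbitals lies closer? The gap from the HOMO of partner B to the LUMO of partner A at B3LYP-D3(BJ)/def2-SVP, 3.9 eV, is smaller than the gap from the HOMO of partner A to the LUMO of partner B at B3LYP-D3(BJ)/def2-SVP, 6.5 eV.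

The reaction as drawn is `[F:8][C:5][Cl:6].Brc1ccc([SiH3:1])cc1>>Brc1ccc([SiH2:1][C@H:5]([F:8])[Cl:6])cc1`. As drawn, from left to right, this step is an insertion of a singlet carbene into the Si-H bond of a hydrosilane. In partner A, C5 carries F8 and Cl6 and no hydrogen. In partner B, Si1 carries H1, two further hydrogens and a benzene ring, and that ring bears a bromine. In the product, C5 holds F8, Cl6, the former H1 and Si1. Two new bonds form at C5, namely C5-Si1 and C5-H1, and Si1-H1 breaks.

How long are these three bonds at the saddle point? Partner B starts with an Si1-H1 distance of 1.49 Å at the reactant end of the path. The optimised saddle point has lengths of 2.66 Å for C5-Si1 and 1.19 Å for C5-H1 and 1.86 Å for Si1-H1 at the transition state. What is moving at that point? The structure has a single imaginary frequency of 615i cm-1, and Si1-H1 makes up 86% of the stretching of the three forming and breaking bonds in the imaginary mode.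

The charges are IAO charges and the bond orders are of Wiberg's kind, in the IAO basis, at B3LYP-D3(BJ)/def2-SVP. How far has each bond come by then? Bond by bond, C5-Si1 has covered 61% of the way to its product bond order at the transition state, C5-H1 has covered 76% of the way to its product bond order and Si1-H1 has covered 77% of the way to its product bond order. C5-H1 is further along than C5-Si1 at the transition state, and Si1-H1 and C5-H1 are about equally far along at the transition state. The three forming and breaking bonds have made 72% of their change in bond order on average at the transition state, and the saddle point is late. Along the path the bonds change in one stage.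

Which partner gives up electrons on the way to this point? In the calculation, partner B has given up 0.34 e of charge at the transition state, and partner A has taken up 0.34 e of charge at the transition state.

How high is the climb, and where does the step end? Unless something else is named, barriers are counted from the complex of the two partners and given in electronic energy, in the gas phase, at ωB97M-V/def2-TZVP//B3LYP-D3(BJ)/def2-SVP. The calculation gives a barrier of 12.2 kcal/mol at ωB97M-V/def2-TZVP//B3LYP-D3(BJ)/def2-SVP in the gas phase, in electronic energy, above the complex of the two partners. The step closes with a -67.8 kcal/mol reaction energy at ωB97M-V/def2-TZVP//B3LYP-D3(BJ)/def2-SVP in the gas phase, in electronic energy, between the minima at the two ends of the path.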